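In `Clc1ccc([N:3]=[N+:7]=[N-:8])cc1.C[Se][CH:6]=[CH2:9]>>C[Se][C@@H:6]1[N:3](c2ccc(Cl)cc2)[N:7]=[N:8][CH2:9]1`, N3 of the azide carries the para-chlorophenyl ring, N8 is the free terminal nitrogen, C6 of the alkene carries the methylseleno group, and C9 is the bare methylene end of that alkene. As drawn, from left to right, this step is a 1,3-dipolar cycloaddition of an azide to an alkene. Two bonds form, N3-C6 and N8-C9, and the product holds a five-membered ring. C6-C9 drops to a single bond, and N3-N7 drops to a single bond.

The forecaster reasoned that the electron-rich alkene should bring the barrier down from that of a plain terminal alkene. The forecaster reasoned that turning a pi bond of the alkene and one of the azide into two sigma bonds to carbon should release energy. It expected less release than an alkyne partner would give. It also reasoned that the loss of the azide's own stabilisation should trim the release.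

The setting, unless another is named: electronic energy, ωB97M-V/def2-TZVP//B3LYP-D3(BJ)/def2-SVP, the gas phase, with a barrier measured from the separated molecules. For the climb to the saddle point, the calculation finds a barrier that comes to 19.7 kcal/mol in electronic energy above the separated molecules at ωB97M-V/def2-TZVP//B3LYP-D3(BJ)/def2-SVP in the gas phase. The blind forecast of 18.5 kcal/mol for the barrier in electronic energy above the separated molecules at ωB97M-V/def2-TZVP//B3LYP-D3(BJ)/def2-SVP in the gas phase lies 1.2 kcal/mol under the calculated value and counts as a hit.

The same saddle point carries other numbers in other kinds of energy. Including zero-point energy gives a barrier that comes to 20.6 kcal/mol in electronic energy with zero-point energy above the separated molecules at ωB97M-V/def2-TZVP//B3LYP-D3(BJ)/def2-SVP in the gas phase. Enthalpy gives a barrier that comes to 20.2 kcal/mol in enthalpy above the separated molecules at ωB97M-V/def2-TZVP//B3LYP-D3(BJ)/def2-SVP in the gas phase. The free energy of activation is the free energy of the saddle point minus that of the starting molecules, the quantity that enters the rate of a step. Its first form here is a barrier that comes to 32.6 kcal/mol in free energy (harmonic, 1 atm) above the separated molecules at ωB97M-V/def2-TZVP//B3LYP-D3(BJ)/def2-SVP in the gas phase. On the geometry's own level, the barrier, counted from the separated molecules, rises by 12.9 kcal/mol when free energy (harmonic, 1 atm) takes the place of electronic energy at B3LYP-D3(BJ)/def2-SVP in the gas phase. A change of standard state gives a barrier that comes to 30.7 kcal/mol in free energy (harmonic, 1 M) above the separated molecules at ωB97M-V/def2-TZVP//B3LYP-D3(BJ)/def2-SVP in the gas phase. Treating the low modes after Grimme gives a barrier that comes to 34.2 kcal/mol in free energy (low modes after Grimme, 1 atm) above the separated molecules at ωB97M-V/def2-TZVP//B3LYP-D3(BJ)/def2-SVP in the gas phase. The same treatment at the other standard state gives a barrier that comes to 32.3 kcal/mol in free energy (low modes after Grimme, 1 M) above the separated molecules at ωB97M-V/def2-TZVP//B3LYP-D3(BJ)/def2-SVP in the gas phase.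

The level of theory is the next thing to vary. One set of structures, the saddle point and the minima on both sides as optimised at B3LYP-D3(BJ)/def2-SVP, gives a barrier in electronic energy above the separated molecules in the gas phase of 12.6 kcal/mol at B3LYP-D3(BJ)/def2-SVP, 19.4 kcal/mol at B3LYP/6-31G(d), 15.7 kcal/mol at PBE0-D3(BJ)/def2-TZVP, 21.6 kcal/mol at ωB97X-D/def2-TZVP and 19.7 kcal/mol at ωB97M-V/def2-TZVP. Level by level, set against B3LYP-D3(BJ)/def2-SVP, B3LYP/6-31G(d)//B3LYP-D3(BJ)/def2-SVP raises the barrier, counted from the separated molecules, by 6.8 kcal/mol; both barriers are in electronic energy in the gas phase. Likewise, set against B3LYP-D3(BJ)/def2-SVP, PBE0-D3(BJ)/def2-TZVP//B3LYP-D3(BJ)/def2-SVP raises the barrier, counted from the separated molecules, by 3.1 kcal/mol; both barriers are in electronic energy in the gas phase. And set against B3LYP-D3(BJ)/def2-SVP, ωB97X-D/def2-TZVP//B3LYP-D3(BJ)/def2-SVP raises the barrier, counted from the separated molecules, by 9.0 kcal/mol; both barriers are in electronic energy in the gas phase.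

Continuum media come last. For acetonitrile, going from the gas phase to a conductor-like polarizable continuum model of acetonitrile at B3LYP-D3(BJ)/def2-SVP, in electronic energy, moves the barrier, counted from the separated molecules, by 0.6 kcal/mol: the two values count as about the same; going from the gas phase to the SMD (solvation model based on density) continuum model of acetonitrile at B3LYP-D3(BJ)/def2-SVP, in electronic energy, lowers the barrier, counted from the separated molecules, by 1.3 kcal/mol. For toluene, going from the gas phase to a conductor-like polarizable continuum model of toluene at B3LYP-D3(BJ)/def2-SVP, in electronic energy, moves the barrier, counted from the separated molecules, by 0.4 kcal/mol: the two values count as about the same; going from the gas phase to the SMD (solvation model based on density) continuum model of toluene at B3LYP-D3(BJ)/def2-SVP, in electronic energy, lowers the barrier, counted from the separated molecules, by 1.2 kcal/mol.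

The step leads to the ring. The path ends with a reaction energy of -26.4 kcal/mol in electronic energy between the minima at the two ends of the path at ωB97M-V/def2-TZVP//B3LYP-D3(BJ)/def2-SVP in the gas phase. The geometry's own level gives a reaction energy of -22.3 kcal/mol in electronic energy between the minima at the two ends of the path at B3LYP-D3(BJ)/def2-SVP in the gas phase. The two sides also show a reaction energy of -31.8 kcal/mol in electronic energy between the separate, relaxed molecules of the two sides at ωB97M-V/def2-TZVP//B3LYP-D3(BJ)/def2-SVP in the gas phase. The blind forecast of -24.0 kcal/mol for the reaction energy in electronic energy between the separate, relaxed molecules of the two sides at ωB97M-V/def2-TZVP//B3LYP-D3(BJ)/def2-SVP in the gas phase lies 7.8 kcal/mol over the calculated value.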